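`C[S-:8].[CH3:1][Br:7]`

Two bonds matter here. S8-C1 forms. C1-Br7 breaks. That is the whole list, and I write it down so I do not lose it.

Now the structures. One partner is `C[S-:8]`, a methyl group on a sulfur atom that carries the formal negative charge. The other is `[CH3:1][Br:7]`, a methyl carbon with three hydrogens and one bromine. The products are `C[S:8][CH3:1]` and `[Br-:7]`. I read off the drawing what happens to the charge: it starts on S8 and ends on Br7. C1 keeps its three hydrogens throughout. It swaps one neighbour for another.

My questions, then. Where on the path does the transition state lie? Do the two bonds change in one stage or in several? How high is the barrier? I answer none of them yet. I walk the path and let each answer come where it belongs.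

I need conventions in place. On the bonds, bond orders are Wiberg bond orders in the IAO basis and charges are IAO charges. On the energies, energies are given in electronic energy at B3LYP-D3(BJ)/ma-def2-SVP (with p functions on hydrogen) in a conductor-like polarizable continuum model of acetonitrile, unless something else is named, and a barrier is counted from the complex of the two partners; the geometries were optimised in that medium too.

I start on the reactant side. What I want to see there is how close S8 stands to C1 and how much of the bond from C1 to bromine is still there. In the calculation, at 26% of the stretch of the path in which the bonds change the electronic energy at B3LYP-D3(BJ)/ma-def2-SVP (with p functions on hydrogen) in a conductor-like polarizable continuum model of acetonitrile is 3.8 kcal/mol above the complex of the two partners, with S8-C1 at 2.89 Å (bond order 0.15), C1-Br7 at 2.12 Å (0.82).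

I keep my eye on the same two distances and the same two bond orders. The next thing to locate is the top of the profile. On that, the transition state lies at 42% of the stretch of the path in which the bonds change. A further statement goes with it: judged by how far the bond changes have come, the transition state is early.

Next, the point where each bond has gone through the middle of its change. For the new bond, S8-C1 reaches half of its change at 54% of the stretch of the path in which the bonds change. For the old one, C1-Br7 reaches half of its change at 50% of that stretch. As for the shape of the whole event, along the path the bonds change in one stage.

Now I move to the product side. I look again at S8 against C1, and at how much Br7 still holds on to the carbon. Here at 73% of the stretch of the path in which the bonds change the electronic energy at B3LYP-D3(BJ)/ma-def2-SVP (with p functions on hydrogen) in a conductor-like polarizable continuum model of acetonitrile is 6.8 kcal/mol below the complex of the two partners, with S8-C1 at 2.30 Å (bond order 0.78), C1-Br7 at 2.65 Å (0.18).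

That leaves the height of the barrier. The path's own profile has a 5.6 kcal/mol barrier in electronic energy above the complex of the two partners at B3LYP-D3(BJ)/ma-def2-SVP (with p functions on hydrogen) in a conductor-like polarizable continuum model of acetonitrile. On the same geometries, the second method yields a 9.4 kcal/mol barrier in electronic energy above the complex of the two partners at ωB97M-V/def2-TZVP//B3LYP-D3(BJ)/ma-def2-SVP (with p functions on hydrogen) in a conductor-like polarizable continuum model of acetonitrile.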